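The first thought on seeing `O[O-:3].C[S+:2](C)[CH2:7]c1ccc(F)cc1>>O[O:3][CH2:7]c1ccc(F)cc1.C[S:2]C` was that the anion would strike the benzylic carbon C7 from the side opposite S2. As drawn, from left to right, this step is a bimolecular nucleophilic substitution at an onium salt by an anion. Partner A is `[O-:3]O`, which bears O3, and partner B is `C[S+:2](C)[CH2:7]c1ccc(F)cc1`, which bears S2 and C7. In the drawing, S2 carries two methyl groups beside C7, and C7 stands on a benzene ring with fluorine para to it. O3-C7 forms and C7-S2 breaks, and the positive sulfur ends as a neutral sulfide.

The forecaster reasoned that the sulfonium centre should be an excellent leaving group, since the departing sulfur would simply return to a neutral sulfide. It thought the ring at C7 should ease the loosening of that carbon at the saddle point. Partner A was expected to be a small attacker; its neighbouring oxygen lone pair should make it more nucleophilic than its basicity alone would suggest. The forecaster concluded that these features should make the step easy. It assumed the surrounding continuum would screen the attraction between the ions, and it judged the separated molecules a reasonable reference for the barrier. For the geometry, the forecaster reasoned that a good leaving group and a strong attacker should give a fairly symmetric saddle point. It expected C7-S2 to stretch past its normal length and O3-C7 to stay longer than the final bond. It thought the exothermicity should pull the saddle point toward the reactant side, but it argued that the benzylic carbon would need substantial bond breaking. The forecaster concluded that the transition state would be central.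

The rest of this discussion takes the calculation one quantity at a time. The search ends at a saddle point with a single imaginary frequency of 400i cm-1 and an angle O3-C7-S2 of 167° at the transition state. The path runs in one stage.

How high does that saddle point stand? What follows is electronic energy at M06-2X/def2-TZVP on geometries from B3LYP-D3(BJ)/ma-def2-SVP (with p functions on hydrogen) in a conductor-like polarizable continuum model of acetonitrile, with each barrier counted from the separated molecules, wherever nothing else is named; the geometries were optimised in that medium too. On the geometries optimised at B3LYP-D3(BJ)/ma-def2-SVP (with p functions on hydrogen), the saddle point's and those of the minima on both sides, the barrier in electronic energy above the separated molecules in a conductor-like polarizable continuum model of acetonitrile comes to 2.3 kcal/mol at B3LYP-D3(BJ)/ma-def2-SVP (with p functions on hydrogen), 3.7 kcal/mol at ωB97M-V/def2-TZVP, 5.1 kcal/mol at ωB97X-D/def2-TZVP and 4.1 kcal/mol at M06-2X/def2-TZVP. The blind forecast of 8.0 kcal/mol for the barrier in electronic energy above the separated molecules at M06-2X/def2-TZVP//B3LYP-D3(BJ)/ma-def2-SVP (with p functions on hydrogen) in a conductor-like polarizable continuum model of acetonitrile came out 3.9 kcal/mol too high. Across the whole step, the two sides are separated by a reaction energy of -42.2 kcal/mol between the separate, relaxed molecules of the two sides, in electronic energy at M06-2X/def2-TZVP//B3LYP-D3(BJ)/ma-def2-SVP (with p functions on hydrogen) in a conductor-like polarizable continuum model of acetonitrile.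

Where does the energy at the saddle point go? The electronic distortion energy of partner A at B3LYP-D3(BJ)/ma-def2-SVP (with p functions on hydrogen) in a conductor-like polarizable continuum model of acetonitrile, 0.4 kcal/mol, is smaller than that of partner B, 11.4 kcal/mol. The 0.4 kcal/mol of electronic energy to distort partner A, the 11.4 kcal/mol of electronic energy to distort partner B and the electronic interaction energy of -9.5 kcal/mol between them add up to the barrier of 2.3 kcal/mol in electronic energy above the separated molecules at B3LYP-D3(BJ)/ma-def2-SVP (with p functions on hydrogen) in a conductor-like polarizable continuum model of acetonitrile.

The frontier levels offer a further view of the two partners. Partner A has the HOMO of partner A at -4.7 eV at B3LYP-D3(BJ)/ma-def2-SVP (with p functions on hydrogen), and partner B has the LUMO of partner B at -1.3 eV at B3LYP-D3(BJ)/ma-def2-SVP (with p functions on hydrogen). The gap from the HOMO of partner B to the LUMO of partner A at B3LYP-D3(BJ)/ma-def2-SVP (with p functions on hydrogen), 8.8 eV, is larger than the gap from the HOMO of partner A to the LUMO of partner B at B3LYP-D3(BJ)/ma-def2-SVP (with p functions on hydrogen), 3.4 eV.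

The two changing bonds come next. For the new bond, the optimised structures have O3-C7 measuring 1.43 Å at the product end of the path and O3-C7 measuring 2.27 Å at the transition state. The forecast of 2.05 Å for O3-C7 came out 0.22 Å too short. The breaking bond shows C7-S2 measuring 1.85 Å at the reactant end of the path and C7-S2 measuring 2.19 Å at the transition state. The forecast of 2.35 Å for C7-S2 came out 0.16 Å too long.

By bond order is meant the Wiberg bond order in the IAO basis, by charge the IAO charge, at B3LYP-D3(BJ)/ma-def2-SVP (with p functions on hydrogen). On the attacking oxygen, the calculation shows O3 with a charge of -0.75 e at the reactant end of the path and O3 with a charge of -0.64 e at the transition state. Partner A has given up 0.25 e of charge at the transition state, and partner B has taken up 0.25 e of charge at the transition state. The two bonds carry a bond order of 0.23 for O3-C7 at the transition state and a bond order of 0.58 for C7-S2. O3-C7 has covered 24% of the way to its product bond order, and C7-S2 has covered 38% of the way to its product bond order. On average the two forming and breaking bonds stand at 31% of their change in bond order. Turning to the position of the saddle point along the path, the blind forecast that the transition state would be central does not hold: the saddle point is early.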